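`N[N:6]([CH:4]=O)[CH2:2]N`

Which of the bonds C4-H2, C2-H2 and N6-C4 do you have to make, and which do you have to break, in `N[N:6]([CH:4]=O)[CH2:2]N>>N/[N:6]=[CH:2]\N.O=[CH2:4]`? In this step, as in every member of its class, a carbon-hydrogen bond forms, a carbon-hydrogen bond breaks, a carbon-nitrogen bond breaks and a carbon-nitrogen single bond becomes a double bond; the members are steps that start from one molecule, all from two public data sets and recomputed here. The class takes in which changing bonds share an atom and leaves out all else in a structure; in size the members go up to 10 non-hydrogen atoms. Start with the molecule on the left, a formamide with a substituted nitrogen. N6 has three neighbours: the nitrogen of an amino group, the formyl carbon C4 and the methylene carbon C2. What does C4 carry besides N6? A doubly bonded oxygen and one hydrogen. And C2? A second amino group and two hydrogens, one of which is H2, the atom to keep your eye on. Now take the changes by their labels. C2-H2 breaks and C4-H2 forms, which puts H2 on C4. N6-C4 breaks, which cuts the formyl carbon off from N6. C2-N6 rises to a double bond. At the saddle point, C2, H2, C4 and N6 form a ring of four atoms. What do you get on the right? Two separate molecules. One is formaldehyde, whose carbon C4 now bears two hydrogens. The other has the new double bond between C2 and N6, with one amino group on each of these atoms and one hydrogen left on C2. B3LYP-D3(BJ)/def2-SVP, gas phase, for energies, geometries and harmonic frequencies alike; in this class one molecule passes through the saddle point, and both barriers count from the minimum at the reactant end of the path. Zero-point energy is what a molecule's vibrations keep at absolute zero; a barrier takes in its change from starting point to saddle point. In electronic energy the barrier is 68.5 kcal/mol, with zero-point energy 64.6 kcal/mol: this step's correction comes to -3.9 kcal/mol. 83 steps of the class are counted: their median correction is -4.1 kcal/mol, and four of five run from -5.1 kcal/mol to -3.6 kcal/mol; this step's correction lies inside that range. With 4.1 kcal/mol taken off, the electronic barrier met the barrier with zero-point energy within 1.0 kcal/mol in at least four of five counted steps; the same serves for a further step of the class. The rule's answer for this step is 64.4 kcal/mol, the calculated barrier 64.6 kcal/mol; they part by 0.2 kcal/mol: inside the margin.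

How often such an estimate holds was counted on some computed cases of the class; for further cases it may hold less often.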